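`C[C:1]1=[CH:5][C@@H:8]2[C:7](=O)[O:9][C@H:6]1[C:11](C(F)(F)F)=[C:4]2C>>C[c:1]1[cH:5][cH:8][c:4](C)[c:11](C(F)(F)F)[cH:6]1.O=[C:7]=[O:9]`

`C[C:4]1=[C:11](C(F)(F)F)[C@H:6]2[C:1](C(F)(F)F)=[CH:5][C@@H:8]1[C:7](=O)[O:9]2>>O=[C:7]=[O:9].C[c:4]1[cH:8][cH:5][c:1](C(F)(F)F)[cH:6][c:11]1C(F)(F)F`

The two reactions shown share their class: either one, taken from left to right as drawn, is a retro-Diels-Alder loss of carbon dioxide from the bicyclic adduct of a 2-pyrone and an alkyne.

Same in both reactions: one bicyclic lactone on the left-hand side; a benzene ring with three substituents plus carbon dioxide on the right-hand side. The lactone has two bridgehead carbons joined by three bridges of two atoms each. In labels, the bridgeheads are C6 and C8, and the bridges are C1 and C5, C11 and C4, O9 and C7. Bond changes, once for both members: C8-C7 and C6-O9 break, and C7 with O9 and the carbonyl oxygen makes up the carbon dioxide. O9-C7 rises to a double bond. The atoms C1, C5, C8, C4, C11 and C6 make up the benzene ring on the right-hand side. C8-C5, C8-C4, C1-C6 and C6-C11 are single on the left-hand side and gain double-bond character as ring bonds. C5-C1 and C4-C11 are drawn double on the left-hand side and are ring bonds on the right-hand side.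

The one changed group sits on C1: a methyl group in the methyl member, a trifluoromethyl group in the trifluoromethyl member. On the left-hand side, C1 is a bridge atom, and the group stands on an atom of both C5-C1 and C1-C6. It is also next to C6, whose bond to O9 breaks. C5 stands between C1 and C8, the atom whose bond to C7 breaks. On the right-hand side, the group is a ring substituent at C1, between C5 and C6.

Only the medium changes; the reaction energies stay electronic and at B3LYP-D3(BJ)/def2-SVP; which member has the lower, that is the more negative, reaction energy is said only for differences above 1.0 kcal/mol; the four numbers rest on the structures optimised in the gas phase; one definition serves both members: right-hand side less left-hand side, taken between the separate, relaxed molecules of the two sides.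

In the gas phase the methyl member shows a reaction energy of -43.9 kcal/mol, the trifluoromethyl member one of -46.3 kcal/mol; the trifluoromethyl member's reaction energy is the lower of the two, by 2.4 kcal/mol.

The methyl member has a reaction energy of -40.6 kcal/mol in a conductor-like polarizable continuum model of acetonitrile, the trifluoromethyl member one of -42.9 kcal/mol; the difference comes to 2.3 kcal/mol, and the lower value belongs to the trifluoromethyl member.

The difference, the trifluoromethyl member's reaction energy less the methyl member's, is what a formal exchange would cost or give: the trifluoromethyl member's reaction forwards together with the methyl member's backwards.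

From the gas phase to the conductor-like model of acetonitrile, +3.3 kcal/mol is the shift of the methyl member's reaction energy and +3.4 kcal/mol that of the trifluoromethyl member's; the difference reads -2.4 kcal/mol in the gas phase and -2.3 kcal/mol in the conductor-like model of acetonitrile and so changes by 0.1 kcal/mol.

Within the class (326 counted pairs from 245 reactions), one reaction energy shifts by 3.1 kcal/mol and a pair's difference by 0.3 kcal/mol (median sizes); in eight pairs out of ten the difference changes by 0.5 kcal/mol at most; 247 pairs can be ranked in the gas phase, and in the conductor-like model of acetonitrile the ranking is unchanged in 234, reversed in none and lost, as too close, in 13; this pair was itself counted.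

Looking ahead to the next pair of this class, the difference in the gas phase is kept as the estimate in the conductor-like model of acetonitrile, with 0.5 kcal/mol either way covering eight cases out of ten; the ranking is kept in 234 of 247 ranked pairs; for a single reaction energy the median shift is 3.1 kcal/mol, two times the difference's 0.3 kcal/mol or more; the accuracy of the continuum model is not what these counts test.

This pair's own difference changes by 0.1 kcal/mol between the two settings, within the rule's 0.5 kcal/mol; in the gas phase as in the conductor-like model of acetonitrile, the lower reaction energy belongs to the trifluoromethyl member.

How often such an estimate holds was counted on some computed cases of the class; for further cases it may hold less often.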